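`[H]/[C-:13]=[NH+:10]/C#N.O[CH2:5]O>>N#C[NH:10][CH2:13][CH:5](O)O` is the first reaction, and `[NH2+]=[C-:9][N:6]=[O:1].C[C:2](C)=[CH2:7]>>C[C:2]1(C)[C:9](N)=[N:6][O:1][CH2:7]1` is the second.

Take the named atoms of the first reaction in turn. C13 is a carbon with a formal negative charge; it carries one hydrogen and is drawn with a double bond to N10. N10 bears the formal positive charge, one hydrogen and a cyano group. C5 belongs to the partner molecule, a lone carbon with two hydroxyl groups and two hydrogens. H5 is one of those two hydrogens on C5.

The named atoms of the second reaction start from a similar kind of carbon. C9 has a formal negative charge and is drawn with a double bond to a nitrogen that bears two hydrogens and the formal positive charge. C9 carries no hydrogen of its own. A single bond joins C9 to N6, and a double bond joins N6 to O1, the two of them making up a nitroso group. C2 and C7 belong to the partner, an alkene. C2 carries two methyl groups, C7 is a methylene end, and a double bond joins them.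

In the first reaction the account runs along H5, which moves from one carbon to another. C5-H5 breaks and C13-H5 forms. C5-C13 forms in the same step, and C13-N10 drops to a single bond.

The end of the first reaction is an open chain. N10 still carries its hydrogen and its cyano group, and it no longer bears a formal charge. C13 is now a methylene group between N10 and C5, with its original hydrogen and H5 on it. C5 keeps both hydroxyl groups and has one hydrogen left. The carbon-carbon bond is what was absent at the start, and the cyano group comes through untouched.

In the second reaction the new bonds join the ends of the nitroso side to the ends of the alkene. C2-C9 forms and C7-O1 forms. C2-C7 drops to a single bond, O1-N6 drops to a single bond, the bond from C9 to the nitrogen with two hydrogens drops to a single bond, and C9-N6 rises to a double bond.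

The end of the second reaction is a ring of five atoms: C2, C9, N6, O1 and C7. C2 is a ring carbon with both methyl groups still on it. C7 is a ring methylene bound to O1, and O1 now stands between N6 and C7. C9 bears an amino group, the nitrogen that started with the positive charge.

Read side by side, the drawings share several features. Each starts from a carbon with a formal negative charge bound to a nitrogen with a formal positive charge. At each of these carbons a new carbon-carbon bond forms, and each reaction ends with no formal charge anywhere.

They part in many ways too. The charged nitrogen bears a cyano group in the first reaction and two hydrogens in the second. The partner in the first reaction has hydroxyl groups and no double bond; the partner in the second has a carbon-carbon double bond and no oxygen. One drawing ends in an open chain and the other in a ring.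

The hydrogens deserve a look of their own. In the first reaction they sit on C13, on N10, on C5 and on the hydroxyl oxygens. In the second reaction they sit on the charged nitrogen, on the methyl groups and on C7, and each stays on the atom that carries it at the start.

At the changing bonds, one or more of the bonds that form or break in the first reaction end at a hydrogen atom, in the second reaction none does; both start from two molecules and end as one; the two are paired because their electronic barriers lie within 5.0 kcal/mol, their heavy atoms within three, they share no molecule and are not of one class.

The level is ωB97M-V/def2-TZVP on geometries from B3LYP-D3(BJ)/def2-SVP in the gas phase throughout; each barrier is counted from the separated molecules. Temperature 298.15 K; zero-point and thermal terms from a frequency calculation at B3LYP-D3(BJ)/def2-SVP.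

For the first reaction, in kcal/mol: 15.5 in electronic energy, 14.2 with zero-point energy, 13.9 as an enthalpy, 24.9 as a free energy (harmonic, 1 atm), 23.5 as a free energy (low modes after Grimme, 1 M). The second reaction's barrier in kcal/mol: electronic energy 10.5; with zero-point energy 11.8; enthalpy 10.9; free energy (harmonic, 1 atm) 23.6; free energy (low modes after Grimme, 1 M) 22.0.

From 1 atm to 1 M both free-energy barriers fall by 1.9 kcal/mol at 298.15 K (RT ln 24.46): in each reaction two molecules become one saddle point. What is left of the last step once the standard state is set aside, about +0.5 in the first reaction and about +0.2 kcal/mol in the second, is the low modes' treatment after Grimme.

In electronic energy the first reaction's barrier is the higher by 5.0 kcal/mol, in free energy (low modes after Grimme, 1 M) by 1.5 kcal/mol: the gap has shrunk by 3.5 kcal/mol. Zero-point energy gives -2.6, the step to enthalpy +0.6, the step to free energy -1.7 and the last step +0.2 kcal/mol to the first reaction's barrier less the second's; a plus raises the first reaction's barrier against the second's. No other step moves the gap as far as zero-point energy does; that step leads in 57 of every 100 pairs of this kind (a hydrogen at the changing bonds in one reaction alone; both from two molecules to one) chosen as this one is, computed alike, in which one step leads at all; the parts of zero-point energy and of the step to enthalpy have opposite signs. Adding zero-point energy moves the first reaction's barrier by -1.3 and the second reaction's by +1.3 kcal/mol: the first reaction's step is the lower.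

C5-H5 sits in the molecule with the hydroxyl groups, on the carbon that bears them both.

Counted off the drawings, the first reaction has six bonds to hydrogen at its start and the second ten. The first reaction has six modes above 2,500 cm-1 in the two separate molecules and five at the saddle point; the second has ten and ten; in both the first count equals the number of bonds to hydrogen atoms; C5-H5, the one bond to hydrogen that breaks in the first reaction, stands beside one such mode that is missing at its saddle point; the second reaction has no bond to hydrogen that breaks and keeps every such mode. The modes above 2,500 cm-1 move the first reaction's barrier by -4.1 and the second's by +0.1 kcal/mol: the first reaction's part is the lower; all other modes together move the first's by +2.8 and the second's by +1.2 kcal/mol.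

In this pair, as in 67 of 100 of its kind, the lower zero-point step is that of the reaction with a hydrogen among the atoms whose bonds form or break; here every pair of the kind is counted, whichever step leads, and only the two zero-point steps are compared. The modes above 2,500 cm-1 are the stretches of the bonds to hydrogen; in the first reaction the hydrogen whose bond breaks has no such stretch at the saddle point, and that stretch's zero-point energy comes off the barrier; all other modes together close again 1.6 kcal/mol of the gap of 4.2 kcal/mol that the modes above 2,500 cm-1 put between the two zero-point steps.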